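We have two molecules on the board, and we start with what sits on their reacting atoms: `[BH3-:8][NH3+:7].C/[CH:9]=[N:1]/c1ccc(F)cc1>>[BH2:8][NH2:7].C[CH2:9][NH:1]c1ccc(F)cc1`. B8 carries three hydrogens and a formal negative charge, and it is bonded to N7, which carries three hydrogens and a formal positive charge. C9 carries a methyl group and one hydrogen, and a double bond joins it to N1. N1 carries the phenyl ring, with the fluorine para to it. The step drawn here, read from left to right, is a transfer of two hydrogens from an amine borane to an imine. On the right side, the former H8 stands on C9 and the former H7 stands on N1. As drawn, the H7-N7 and B8-H8 bonds break, and the H7-N1 and H8-C9 bonds form. C9-N1 drops to a single bond.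

What would one expect from these structures alone? The forecaster pictured both hydrogens moving together in one cyclic motion. It reasoned that the hydridic H8 should suit C9 as the positive end of the double bond. It reasoned that N1 should take the protic H7 as the basic site. The forecaster thought that the joint motion and a forming boron-nitrogen double bond should help to hold the barrier down. For the overall energy, the forecaster reasoned that turning a carbon-nitrogen double bond into single bonds should release energy. It argued that the new boron-nitrogen pi bond should partly repay the hydrogens lost from the amine borane. It expected the step as a whole to run downhill.

Now we want a height for the climb. The level is ωB97M-V/def2-TZVP//B3LYP-D3(BJ)/def2-SVP in the gas phase and the energies are given in electronic energy, unless something else is named; a barrier is counted from the separated molecules. For the saddle point, the calculation offers a barrier in electronic energy above the separated molecules at ωB97M-V/def2-TZVP//B3LYP-D3(BJ)/def2-SVP in the gas phase that comes to 10.2 kcal/mol. The blind forecast of 21.0 kcal/mol for the barrier in electronic energy above the separated molecules at ωB97M-V/def2-TZVP//B3LYP-D3(BJ)/def2-SVP in the gas phase was 10.8 kcal/mol too high.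

Where do we put the zero? The two partners can meet in a complex on the way to the saddle point. From that zero we read a barrier in electronic energy above the complex of the two partners at ωB97M-V/def2-TZVP//B3LYP-D3(BJ)/def2-SVP in the gas phase that comes to 20.6 kcal/mol. Counted from the complex of the two partners the barrier in electronic energy at B3LYP-D3(BJ)/def2-SVP in the gas phase is 12.9 kcal/mol higher than counted from the separated molecules. The depth of the complex is no sharp number here: in a double-zeta basis close partners borrow each other's basis functions, and that lowers both the complex and the transition state by a few kcal/mol against the separated molecules.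

Next we keep the geometries and change only the method. Keeping the structures of the saddle point and of the minima on both sides as B3LYP-D3(BJ)/def2-SVP gave them, the barrier in electronic energy above the separated molecules in the gas phase is 2.9 kcal/mol at B3LYP-D3(BJ)/def2-SVP, 6.7 kcal/mol at M06-2X/6-31G(d), 8.0 kcal/mol at M06-2X/def2-TZVP, 4.4 kcal/mol at ωB97X-D/def2-SVP and 10.2 kcal/mol at ωB97M-V/def2-TZVP. Now we take the methods one at a time. In electronic energy in the gas phase, the change from B3LYP-D3(BJ)/def2-SVP to ωB97X-D/def2-SVP//B3LYP-D3(BJ)/def2-SVP raises the barrier, counted from the separated molecules, by 1.5 kcal/mol. Then, in electronic energy in the gas phase, the change from B3LYP-D3(BJ)/def2-SVP to M06-2X/6-31G(d)//B3LYP-D3(BJ)/def2-SVP raises the barrier, counted from the separated molecules, by 3.8 kcal/mol. And in electronic energy in the gas phase, the change from B3LYP-D3(BJ)/def2-SVP to M06-2X/def2-TZVP//B3LYP-D3(BJ)/def2-SVP raises the barrier, counted from the separated molecules, by 5.1 kcal/mol.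

Now to where the step leads. We find a -24.1 kcal/mol reaction energy in electronic energy between the minima at the two ends of the path at ωB97M-V/def2-TZVP//B3LYP-D3(BJ)/def2-SVP in the gas phase. We also find a -23.3 kcal/mol reaction energy in electronic energy between the minima at the two ends of the path at B3LYP-D3(BJ)/def2-SVP in the gas phase. The calculation adds a -29.2 kcal/mol reaction energy in electronic energy between the separate, relaxed molecules of the two sides at ωB97M-V/def2-TZVP//B3LYP-D3(BJ)/def2-SVP in the gas phase. The blind forecast of -22.0 kcal/mol for the reaction energy in electronic energy between the separate, relaxed molecules of the two sides at ωB97M-V/def2-TZVP//B3LYP-D3(BJ)/def2-SVP in the gas phase was 7.2 kcal/mol too high.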